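`FC(F)(F)[C:7]#[N+:3][O-:6].C[C:2](c1ncco1)=[O:4]>>C[C@:2]1(c2ncco2)[O:6][N:3]=[C:7](C(F)(F)F)[O:4]1`

`C=C[C:7]#[N+:3][O-:6].C[C:2](c1ncco1)=[O:4]>>C=C[C:7]1=[N:3][O:6][C@@:2](C)(c2ncco2)[O:4]1`

The two reactions drawn here belong to one class: read from left to right, each is a 1,3-dipolar cycloaddition of a nitrile oxide to a carbonyl group.

The trifluoromethyl member and the vinyl member share one ketone, `C[C:2](c1ncco1)=[O:4]`, whose carbonyl carbon C2 carries a methyl group and an oxazole ring, bound through the ring carbon that lies between the ring nitrogen and the ring oxygen. O4 is the carbonyl oxygen. They also share the three-atom chain of the nitrile oxide: C7 is triply bonded to N3, N3 carries a formal positive charge, and O6, singly bonded to N3, carries a formal negative charge. The nitrile oxide of the trifluoromethyl member is `FC(F)(F)[C:7]#[N+:3][O-:6]`, that of the vinyl member `C=C[C:7]#[N+:3][O-:6]`. In both reactions two new bonds form, C7-O4 and O6-C2, and no bond breaks as drawn. C7-N3 drops to a double bond, and O4-C2 drops to a single bond. The one group that is changed stands directly on C7, an atom that gains a bond: in the trifluoromethyl member it is a carbon bearing three fluorine atoms, and in the vinyl member a two-carbon unit with its own carbon-carbon double bond. The products are `C[C@:2]1(c2ncco2)[O:6][N:3]=[C:7](C(F)(F)F)[O:4]1` and `C=C[C:7]1=[N:3][O:6][C@@:2](C)(c2ncco2)[O:4]1`. Each holds a five-membered ring of C2, O6, N3, C7 and O4, in which C7 carries the changed group and C2 bears the methyl group and the oxazole ring.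

The zero of both barriers is the separated molecules; no structure is optimised anew in the solvent model: the geometries are the gas-phase ones; the kind of energy and the level stay the same throughout: electronic energy, at B3LYP-D3(BJ)/def2-SVP; which barrier is the lower is said only for gaps over 1.0 kcal/mol.

The trifluoromethyl member's barrier stands at 10.9 kcal/mol and the vinyl member's at 8.1 kcal/mol in the gas phase: the two lie 2.8 kcal/mol apart, and the vinyl member has the lower barrier.

In a conductor-like polarizable continuum model of acetonitrile one finds a barrier of 13.6 kcal/mol for the trifluoromethyl member and of 11.2 kcal/mol for the vinyl member; between the two lies a gap of 2.4 kcal/mol, the vinyl member being the lower.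

With the change of medium the trifluoromethyl member's barrier moves by +2.7 kcal/mol and the vinyl member's by +3.1 kcal/mol; taken as the vinyl member's barrier less the trifluoromethyl member's, the gap is -2.8 kcal/mol in the gas phase and -2.4 kcal/mol in the conductor-like model of acetonitrile, a move of 0.4 kcal/mol.

Among 38 counted pairs that 39 reactions of the class form, the sizes of the moves have these medians: 2.7 kcal/mol for a barrier, 0.3 kcal/mol for a gap; for eight of ten gaps the move is 0.5 kcal/mol or less; where the gap is called in the gas phase, in 33 pairs, the order holds in the conductor-like model of acetonitrile in 32, turns in none and is too close to call in 1; this pair is one of those counted.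

Where a further pair of the class comes in, the gap in the conductor-like model of acetonitrile is usually found within 0.5 kcal/mol of the gap in the gas phase; a single barrier is another matter: its median move, 2.7 kcal/mol, is at least twice the gap's, 0.3 kcal/mol; the 0.5 kcal/mol comes from the spread of the gaps' moves and says nothing of the error of the continuum model.

With 0.4 kcal/mol, the move of this pair's gap lies within the allowance of 0.5 kcal/mol; the pair's order holds: the vinyl member has the lower barrier in the gas phase and in the conductor-like model of acetonitrile.

How often such an estimate holds was counted on some computed cases of the class; for further cases it may hold less often.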